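I start with the drawing. `FC(F)(F)[C:5]1=[CH:3][C@@H:6](c2ccccc2)[O:9]1` is a four-membered ring that holds one oxygen and one carbon-carbon double bond. C5 carries the trifluoromethyl group, and C5 is bonded to both O9 and C3. C3 carries a hydrogen. C6 carries a hydrogen and a phenyl group. The partner is `FC(F)(F)[C:5]1=[CH:3][C@@H:6](C2CC2)[O:9]1`. Here the same carbon C6 carries a cyclopropyl group, and nothing else differs. One group is a six-membered carbon ring and the other a three-membered carbon ring.

Now the step itself, as drawn: `FC(F)(F)[C:5]1=[CH:3][C@@H:6](c2ccccc2)[O:9]1>>FC(F)(F)[C:5](/[CH:3]=[CH:6]/c1ccccc1)=[O:9]`. O9-C6 breaks and the ring opens. O9-C5 rises to a double bond. C3-C6 rises to a double bond. C5-C3 drops to a single bond. The position that varies is therefore directly on a reacting atom, at one end of the breaking bond.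

I have three questions. What does the swap do to the barrier? How long is the breaking bond at each transition state? Where does each step end?

I take the barrier now. The level is ωB97M-V/def2-TZVP//B3LYP-D3(BJ)/def2-SVP in the gas phase and the energies are given in electronic energy, unless something else is named; a barrier is counted from the reactant at its lowest located minimum. For this pair, going from the cyclopropyl member to the phenyl member lowers the barrier in electronic energy above the reactant at its lowest located minimum at ωB97M-V/def2-TZVP//B3LYP-D3(BJ)/def2-SVP in the gas phase by 1.3 kcal/mol, from 20.4 kcal/mol to 19.1 kcal/mol.

I turn to the transition states. For the progress of the bonds, by bond order is meant the Wiberg bond order in the IAO basis, at B3LYP-D3(BJ)/def2-SVP. The bond to ask about now is O9-C6, the one attached to the changed carbon. O9-C6 at the transition state of the cyclopropyl member, 1.99 Å, and that bond at the transition state of the phenyl member, 1.99 Å, are about the same. Where does each saddle point stand on the path? The transition state is central in both members.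

I look at the far end of the step, the open-chain ketone in each member. The reaction energy in electronic energy between the reactant and the product, each at its lowest located minimum at ωB97M-V/def2-TZVP//B3LYP-D3(BJ)/def2-SVP in the gas phase for the cyclopropyl member, -26.4 kcal/mol, is higher than that for the phenyl member, -27.6 kcal/mol.

I take one more look at the two barriers. The barrier in electronic energy above the reactant at its lowest located minimum at B3LYP-D3(BJ)/def2-SVP in the gas phase for the cyclopropyl member, 17.5 kcal/mol, is higher than that for the phenyl member, 14.9 kcal/mol.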